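Which bonds have to be made and which broken, and between which labelled atoms? The reaction as drawn is `CC(C)[C:9]#[N+:1][O-:4].C[C:2]#[C:7]C(F)(F)F>>CC(C)[c:9]1[n:1][o:4][c:2](C)[c:7]1C(F)(F)F`.

As drawn, from left to right, this step is a 1,3-dipolar cycloaddition of a nitrile oxide to an alkyne.

Two bonds form, C9-C7 and O4-C2, and the drawing marks none as breaking.

What does each molecule bring to these bonds? The nitrile oxide `CC(C)[C:9]#[N+:1][O-:4]` has a triple bond C9-N1, with a formal positive charge on N1 and a formal negative charge on O4, the oxygen bonded to N1. An isopropyl group stands on C9. The alkyne `C[C:2]#[C:7]C(F)(F)F` has a triple bond C7-C2, with a trifluoromethyl group on C7 and a methyl group on C2.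

Which end meets which? C9, the isopropyl-bearing carbon, bonds to C7, the trifluoromethyl-bearing carbon, and O4 bonds to C2, the methyl-bearing carbon.

What stands at the end? The product `C[c:2]1[o:4][n:1][c:9](C(C)C)[c:7]1C(F)(F)F` is an isoxazole with no formal charges. C9-N1 and C7-C2 are bonds of its ring, and each of the three substituents stays on its own ring carbon.

As its zero a barrier has the separated molecules; barriers are told in electronic energy, at B3LYP-D3(BJ)/def2-SVP; no structure was relaxed in a solvent model: each such model acts on the gas-phase geometries as they are.

This step's barrier is 5.6 kcal/mol in the gas phase and 7.5 kcal/mol in a conductor-like polarizable continuum model of toluene, a shift of +1.9 kcal/mol with the change of medium.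

Among the steps counted for the class, 285 in all, the shifts centre on a median of +1.1 kcal/mol, with eight of ten inside +0.6 kcal/mol to +1.6 kcal/mol; this step belongs to those counted and lies above that span.

Where a further step of this class comes in, the barrier in the gas phase plus 1.1 kcal/mol serves as the estimate of the one in the conductor-like model of toluene; the margin that goes with the estimate is 0.5 kcal/mol, the farthest that the span runs from its median; the margin is as wide as the shift scatters in the class and says nothing of a model's accuracy.

Carried out on this step, the rule gives 5.6 kcal/mol plus 1.1 kcal/mol, that is 6.7 kcal/mol; in the conductor-like model of toluene the calculation finds 7.5 kcal/mol, a distance of 0.8 kcal/mol, outside the margin; with nothing added the gap would be 1.9 kcal/mol.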